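Let us begin with what the forecaster could see, and what it could not. It had the two drawn structures, the list of bonds that change, the level and the medium. It had no number from the calculation. On the board we write `N[C:1](N)=[N:4]C[N:9]=[O:3]>>N[C:1]1(N)[O:3][N:9]2C[N:4]21`.

We read the drawing together. In `N[C:1](N)=[N:4]C[N:9]=[O:3]` the carbon C1 carries two amino groups and a double bond to N4. A single methylene carbon joins N4 to the nitroso nitrogen N9, which is doubly bonded to O3. In `N[C:1]1(N)[O:3][N:9]2C[N:4]21` the N9-N4 bond forms and the C1-O3 bond forms. That closes a ring of four atoms, C1, O3, N9 and N4. The new N9-N4 bond also closes a ring of three atoms with the methylene carbon, so the two rings share that edge. C1-N4 drops to a single bond, and N9-O3 drops to a single bond.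

Now the forecaster's line of thought. The forecaster reasoned that the bicyclic product would be poor in energy, and it reasoned that the conjugation of the two amino groups with the carbon-nitrogen double bond would be destroyed. It thought that the amino groups would push electron density toward N4 and help its contact with N9. It reasoned that the same donation should make C1 a poor partner for O3. The forecaster held that the short tether would force the atoms to bend sharply to reach each other. It expected a closure of two bonds at once across two double bonds to be costly, so the barrier should be high. The forecaster argued that a step so costly in energy should place its saddle point near the product side. It expected N9-N4 to be the more advanced contact at the saddle point, and it expected C1-O3 to be the longer one.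

We turn to the calculation, geometry to begin with. The saddle point, with its reacting atoms in a ring of four, shows 1.65 Å for N9-N4 and 1.94 Å for C1-O3 at the transition state. For reference, the calculation gives N9-N4 measuring 1.52 Å at the product end of the path and C1-O3 measuring 1.46 Å. The saddle point carries a single imaginary frequency of 604i cm-1. A word on bookkeeping: the charges are IAO charges and the bond orders are of Wiberg's kind, in the IAO basis, at B3LYP-D3(BJ)/def2-SVP. By that count, the bond order of N9-N4 at the transition state, 0.77, is larger than that of C1-O3, 0.36. As for progress, N9-N4 has covered 81% of the way to its product bond order at the transition state, while C1-O3 has covered 41% of the way to its product bond order. On the shape of the path, the path has a single stage, and along the path N9-N4 changes before C1-O3.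

How high is the climb? For the energies, what follows is electronic energy at ωB97M-V/def2-TZVP on geometries from B3LYP-D3(BJ)/def2-SVP in the gas phase wherever nothing else is named, with each barrier counted from the minimum at the reactant end of the path. The calculation gives a 52.8 kcal/mol barrier in electronic energy above the minimum at the reactant end of the path at ωB97M-V/def2-TZVP//B3LYP-D3(BJ)/def2-SVP in the gas phase. For the whole step it gives a reaction energy of 34.4 kcal/mol in electronic energy between the minima at the two ends of the path at ωB97M-V/def2-TZVP//B3LYP-D3(BJ)/def2-SVP in the gas phase.

We go through the guesses one by one. On the height: the blind forecast of 48.0 kcal/mol for the barrier in electronic energy above the minimum at the reactant end of the path at ωB97M-V/def2-TZVP//B3LYP-D3(BJ)/def2-SVP in the gas phase came out 4.8 kcal/mol too low. On the place of the saddle point: the blind forecast that the transition state would be late holds: the transition state is late. On the nitrogen-nitrogen distance: the blind forecast of 1.75 Å for N9-N4 at the transition state came out 0.10 Å too long, which counts as a hit. On the carbon-oxygen distance: the forecast of 1.95 Å for C1-O3 came out 0.01 Å too long, which counts as a hit.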